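`CC[C:5](=[C:6]=[O:10])[C:2](C)=[O:9].C1C[C:4](=[O:8])C1>>CC[C:5]1=[C:2](C)[O:9][C:4]2(CCC2)[O:8][C:6]1=[O:10]`

`C[C:2](=[O:9])[C:5](c1ncco1)=[C:6]=[O:10].C1C[C:4](=[O:8])C1>>C[C:2]1=[C:5](c2ncco2)[C:6](=[O:10])[O:8][C:4]2(CCC2)[O:9]1`

Read from left to right, both reactions drawn here are of one class: each is a [4+2] cycloaddition of an alpha-oxoketene with a carbonyl compound to a 1,3-dioxin-4-one.

The single change between the two structures is the group on C5: an ethyl group in the ethyl member, an oxazol-2-yl group in the oxazol-2-yl member. The oxazol-2-yl group is a five-membered ring holding one oxygen and one nitrogen, and it is attached through the ring carbon between them. In both members, C5 also carries the ketene carbon C6, which bears O10, and the acetyl carbon C2, which bears O9 and a methyl group. The partner in both reactions is cyclobutanone, a ketone with a four-membered ring. Its carbonyl carbon is C4 and its carbonyl oxygen is O8. Two bonds form in each reaction: O9-C4 and C6-O8. No bond breaks as drawn. C2-C5 rises to a double bond, while O9-C2, C5-C6 and C4-O8 each drop to a single bond. C5 belongs to neither new bond; it is bonded directly to C6, an atom of the new C6-O8 bond, and the changed group sits on C5, next to that atom. Each product holds a new six-membered ring with two oxygen atoms. That ring runs C5, C2, O9, C4, O8, C6 and back to C5. C4 is a spiro centre shared with the cyclobutane ring, C6 carries O10 as its carbonyl oxygen, and the changed group stays on C5, at the ring double bond to C2.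

Both members' barriers are counted from the separated molecules; each structure is the one optimised at B3LYP-D3(BJ)/def2-SVP, whatever the level of its energy; no lower barrier is named where the two lie within 1.0 kcal/mol; electronic energy and the gas phase apply to every barrier here. For the ethyl member the barrier at M06-2X/def2-TZVP is 7.8 kcal/mol, for the oxazol-2-yl member it is 4.8 kcal/mol; the oxazol-2-yl member's is the lower by 3.0 kcal/mol. At ωB97M-V/def2-TZVP the barrier is 6.2 kcal/mol for the ethyl member and 3.8 kcal/mol for the oxazol-2-yl member; the gap is 2.4 kcal/mol, and the lower barrier is the oxazol-2-yl member's. The barriers move by -1.6 kcal/mol for the ethyl member and by -1.0 kcal/mol for the oxazol-2-yl member between M06-2X/def2-TZVP and ωB97M-V/def2-TZVP; the oxazol-2-yl member's barrier less the ethyl member's makes a gap of -3.0 kcal/mol before the change and of -2.4 kcal/mol after, a move of 0.6 kcal/mol. Across 628 counted pairs of 377 reactions in this class, a gap moves by 0.3 kcal/mol in the median where a barrier moves by 1.3 kcal/mol (sizes alone), and by 0.6 kcal/mol or less in eight pairs of ten; where the gap is called at M06-2X/def2-TZVP, in 302 pairs, the order holds at ωB97M-V/def2-TZVP in 245, turns in none and is too close to call in 57; this pair is one of those counted. As for a further pair of this class, carry the gap over from M06-2X/def2-TZVP to ωB97M-V/def2-TZVP unchanged and allow 0.6 kcal/mol, which covers eight cases of ten; the barriers themselves move at least twice as far: 1.3 kcal/mol in the median against 0.3 kcal/mol; these numbers are on the change of level alone, not on how true either level is. With 0.6 kcal/mol, the move of this pair's gap lies within the allowance of 0.6 kcal/mol; and the order stands: the lower barrier is the oxazol-2-yl member's at M06-2X/def2-TZVP and at ωB97M-V/def2-TZVP.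

How often such an estimate holds was counted on some computed cases of the class; for further cases it may hold less often.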